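In `CS[C:5](=[S:3])[O:8][c:4]1ccccc1COC(C)=O>>CS[C:5]([S:3][c:4]1ccccc1COC(C)=O)=[O:8]` the bond to be made is C4-S3 and the bond to be broken is C4-O8. As drawn, O8-C5 rises to a double bond and C5-S3 drops to a single bond, so C5 stays bonded to both O8 and S3 on each side. C4 stays in the benzene ring and changes its partner from O8 to S3. The ring carbon next to C4 carries a side chain ending in an acetate ester, and that chain is drawn alike on both sides. As drawn, from left to right, this step is a 1,3 shift of an aryl group from oxygen to sulfur in O-aryl thiono compounds.

How high does the saddle point between these two structures stand? How far does that number move with the kind of energy, the level and the medium? And where does the step end? Unless something else is named, barriers are counted from the reactant at its lowest located minimum and given in electronic energy, in the gas phase, at ωB97M-V/def2-TZVP//B3LYP-D3(BJ)/def2-SVP. For this saddle point the calculation gives a 43.2 kcal/mol barrier at ωB97M-V/def2-TZVP//B3LYP-D3(BJ)/def2-SVP in the gas phase, in electronic energy, above the reactant at its lowest located minimum.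

The bare electronic energy is the starting kind. With zero-point energy included, the saddle point carries a 41.5 kcal/mol barrier at ωB97M-V/def2-TZVP//B3LYP-D3(BJ)/def2-SVP in the gas phase, in electronic energy with zero-point energy, above the reactant at its lowest located minimum. Enthalpy is the next kind, with a 41.4 kcal/mol barrier at ωB97M-V/def2-TZVP//B3LYP-D3(BJ)/def2-SVP in the gas phase, in enthalpy, above the reactant at its lowest located minimum. Free energy then comes out as a 42.1 kcal/mol barrier at ωB97M-V/def2-TZVP//B3LYP-D3(BJ)/def2-SVP in the gas phase, in free energy (harmonic, 1 atm), above the reactant at its lowest located minimum. A separate treatment of the low modes gives a 41.8 kcal/mol barrier at ωB97M-V/def2-TZVP//B3LYP-D3(BJ)/def2-SVP in the gas phase, in free energy (low modes after Grimme, 1 atm), above the reactant at its lowest located minimum. The standard state of a free energy for a dissolved species is the reference concentration at which that species is taken to be present when its free energy is quoted. A change of that state gives a 42.1 kcal/mol barrier at ωB97M-V/def2-TZVP//B3LYP-D3(BJ)/def2-SVP in the gas phase, in free energy (harmonic, 1 M), above the reactant at its lowest located minimum. With the low-mode treatment, the calculation arrives at a 41.8 kcal/mol barrier at ωB97M-V/def2-TZVP//B3LYP-D3(BJ)/def2-SVP in the gas phase, in free energy (low modes after Grimme, 1 M), above the reactant at its lowest located minimum.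

The kind of energy is one choice, and the level is another. Level after level on the same structures (the saddle point and the minima on both sides, from B3LYP-D3(BJ)/def2-SVP), the barrier in electronic energy above the reactant at its lowest located minimum in the gas phase reads 41.9 kcal/mol at B3LYP-D3(BJ)/def2-SVP, 39.9 kcal/mol at B3LYP-D3(BJ)/def2-TZVP, 46.5 kcal/mol at ωB97X-D/def2-SVP, 44.5 kcal/mol at ωB97X-D/def2-TZVP and 43.2 kcal/mol at ωB97M-V/def2-TZVP. Where the functional stays, set against B3LYP-D3(BJ)/def2-SVP, B3LYP-D3(BJ)/def2-TZVP//B3LYP-D3(BJ)/def2-SVP lowers the barrier, counted from the reactant at its lowest located minimum, by 2.0 kcal/mol; both barriers are in electronic energy in the gas phase. Where the functional alone changes, set against B3LYP-D3(BJ)/def2-SVP, ωB97X-D/def2-SVP//B3LYP-D3(BJ)/def2-SVP raises the barrier, counted from the reactant at its lowest located minimum, by 4.6 kcal/mol; both barriers are in electronic energy in the gas phase. Where functional and basis set both change, set against B3LYP-D3(BJ)/def2-SVP, ωB97X-D/def2-TZVP//B3LYP-D3(BJ)/def2-SVP raises the barrier, counted from the reactant at its lowest located minimum, by 2.6 kcal/mol; both barriers are in electronic energy in the gas phase.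

Continuum media come last, two models for each of two solvents. For the first solvent, at B3LYP-D3(BJ)/def2-SVP, in electronic energy, a conductor-like polarizable continuum model of acetonitrile in place of the gas phase moves the barrier, counted from the reactant at its lowest located minimum, by 0.7 kcal/mol: the two values count as about the same. Likewise, at B3LYP-D3(BJ)/def2-SVP, in electronic energy, the SMD (solvation model based on density) continuum model of acetonitrile in place of the gas phase moves the barrier, counted from the reactant at its lowest located minimum, by 0.9 kcal/mol: the two values count as about the same. For the second solvent, at B3LYP-D3(BJ)/def2-SVP, in electronic energy, a conductor-like polarizable continuum model of toluene in place of the gas phase moves the barrier, counted from the reactant at its lowest located minimum, by 0.3 kcal/mol: the two values count as about the same. Likewise, at B3LYP-D3(BJ)/def2-SVP, in electronic energy, the SMD (solvation model based on density) continuum model of toluene in place of the gas phase moves the barrier, counted from the reactant at its lowest located minimum, by 0.5 kcal/mol: the two values count as about the same.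

The step has a reaction energy of -10.8 kcal/mol at B3LYP-D3(BJ)/def2-SVP in the gas phase, in electronic energy, between the minima at the two ends of the path. It also has a reaction energy of -12.1 kcal/mol at ωB97M-V/def2-TZVP//B3LYP-D3(BJ)/def2-SVP in the gas phase, in electronic energy, between the minima at the two ends of the path.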